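`[NH:2]=[CH2:4].C=[C:3]=[CH:1][CH:7](N)O`

Six reacting atoms make up the ring at the saddle point: N2, C4, C3, C1, C7 and H7. I walk round it. One partner is `[CH2:4]=[NH:2]`, with N2 doubly bonded to C4. The other is `C=[C:3]=[CH:1][CH:7](N)O`. In it, C3 stands between two double bonds, and C7 carries the amino group, the hydroxyl group and H7.

Now the bonds, one at a time. C4-C3 forms. N2-H7 forms. C7-H7 breaks. So H7 passes from C7 to N2. C4-N2 drops to a single bond. C3-C1 drops to a single bond. C7-C1 rises to a double bond. That gives `C=C(/C=C(/N)O)CN`, and I count two bonds formed and one broken in the same step.

Next I pin down the structures. The saddle point and the minima on both sides were optimised at B3LYP-D3(BJ)/def2-SVP, in the gas phase. Each other level here is a single point on those structures. So what does a change of level do to this barrier? Which way does each shift go, and by how much?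

Unless something else is named, an energy here is an electronic energy at B3LYP-D3(BJ)/def2-SVP in the gas phase, and a barrier is counted from the separated molecules.

I start with the level that keeps the same basis set. Set against B3LYP-D3(BJ)/def2-SVP, B3LYP/def2-SVP//B3LYP-D3(BJ)/def2-SVP raises the barrier, counted from the separated molecules, by 6.2 kcal/mol, both in electronic energy in the gas phase.

Now I take the level that differs in both functional and basis set. Set against B3LYP-D3(BJ)/def2-SVP, ωB97M-V/def2-TZVP//B3LYP-D3(BJ)/def2-SVP raises the barrier, counted from the separated molecules, by 9.9 kcal/mol, both in electronic energy in the gas phase.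

I have both shifts, so I turn to the barriers themselves, beginning from the level of the geometry and keeping the same order.

Keeping the structures of the saddle point and of the minima on both sides as B3LYP-D3(BJ)/def2-SVP gave them, the barrier in electronic energy above the separated molecules in the gas phase is 24.7 kcal/mol at B3LYP-D3(BJ)/def2-SVP, 30.9 kcal/mol at B3LYP/def2-SVP and 34.6 kcal/mol at ωB97M-V/def2-TZVP.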